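A forecaster could see the structures of this step and the bonds that change, and it could see the level and the medium of the calculation; it could see no computed number. The reaction as drawn is `CC[N+:9](=[CH2:1])[O-:8].C[C:5]#[C:3]c1ccco1>>CC[N:9]1[CH2:1][C:5](C)=[C:3](c2ccco2)[O:8]1`. As drawn, from left to right, this step is a 1,3-dipolar cycloaddition of a nitrone to an alkyne. Partner A is `[CH2:1]=[N+:9]([O-:8])CC`, which bears C1, O8 and N9, and partner B is `C[C:5]#[C:3]c1ccco1`, which bears C3 and C5.

In partner A the methylene carbon C1 is doubly bonded to N9, which also bears the ethyl group and O8. N9 carries a formal positive charge and O8 a formal negative one. In partner B a triple bond joins C3 and C5. C5 bears a methyl group and C3 a furan ring. Two bonds form, C1-C5 and O8-C3, and C1-N9 drops to a single bond. The new ring has five atoms, N9, C1, C5, C3 and O8, with a double bond between C5 and C3.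

From these structures the forecaster reasoned that the unsubstituted methylene carbon C1 was the exposed end of the nitrone, and mistook it for the nucleophilic end, which in a nitrone is the oxygen. It judged the methyl group on C5 too small to impose a penalty at the forming C1-C5 bond. The furan ring on C3 was expected to donate into the triple bond and to stabilize partial positive character at that carbon. The forecaster concluded that the carbon-carbon bond would form ahead of the carbon-oxygen bond, on the mistaken premise that the nitrone carbon was the better nucleophile. It expected C1-C5 to be shorter than O8-C3 at the transition state. The forecaster pictured a concerted addition with both bonds clearly engaged and the transition state roughly midway along the path. It concluded that this transition state would be central. The forecaster argued that the linear alkyne carbons would have to bend and that the product double bond would have to conjugate with the furan ring. Both demands should hold the barrier up, and the forecaster thought that polarization by the ring would offset them in part.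

The calculation locates a saddle point with a single imaginary frequency of 381i cm-1. The optimised structure has C1-C5 at 2.09 Å at the transition state. The forecast of 2.18 Å for C1-C5 came out 0.09 Å too long, which counts as a hit. For the carbon-oxygen bond the same structure has O8-C3 at 2.29 Å. The forecast of 2.32 Å for O8-C3 came out 0.03 Å too long, which counts as a hit. The computed product ring carries C1-C5 at 1.51 Å at the product end of the path and O8-C3 at 1.37 Å.

Lengths are one measure of progress, and bond orders are another. By bond order is meant the Wiberg bond order in the IAO basis, by charge the IAO charge, at B3LYP-D3(BJ)/def2-SVP. The saddle point carries C1-C5 with a bond order of 0.39 at the transition state and O8-C3 with a bond order of 0.24. Within the two partners the optimised structure keeps C1-N9 with a bond order of 1.36, C5-C3 with a bond order of 2.35 and N9-O8 with a bond order of 1.26. C1-C5 stands at 39% of its change in bond order, and O8-C3 stands at 23% of its change in bond order. The two forming bonds have made 31% of their change in bond order on average. The same structure has a synchronicity of 0.74 at the transition state. The blind forecast that the transition state would be central does not hold: this is an early transition state. Along the path the bonds change in one stage, and along the path C1-C5 changes before O8-C3. C1-C5 makes up 79% of the stretching of the two forming bonds in the imaginary mode, and O8-C3 makes up 21% of the stretching of the two forming bonds in the imaginary mode.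

With the geometry settled, the question turns to energy. For what comes now, unless something else is named, barriers are counted from the complex of the two partners and given in free energy (harmonic, 1 M), in the gas phase, at ωB97M-V/def2-TZVP//B3LYP-D3(BJ)/def2-SVP. Among the frontier orbitals, the gap from the HOMO of partner A to the LUMO of partner B at B3LYP-D3(BJ)/def2-SVP, 5.5 eV, is larger than the gap from the HOMO of partner B to the LUMO of partner A at B3LYP-D3(BJ)/def2-SVP, 5.2 eV. The electronic distortion energy of partner A at B3LYP-D3(BJ)/def2-SVP in the gas phase, 11.7 kcal/mol, and that of partner B, 11.8 kcal/mol, are about the same. The 11.7 kcal/mol of electronic energy to distort partner A, the 11.8 kcal/mol of electronic energy to distort partner B and the electronic interaction energy of -13.9 kcal/mol between them add up to the barrier of 9.6 kcal/mol in electronic energy above the separated molecules at B3LYP-D3(BJ)/def2-SVP in the gas phase. Between its two ends the step has a reaction energy that comes to -36.3 kcal/mol in free energy (harmonic, 1 M) between the minima at the two ends of the path at ωB97M-V/def2-TZVP//B3LYP-D3(BJ)/def2-SVP in the gas phase. The climb to the transition state comes out as a 22.8 kcal/mol barrier in free energy (harmonic, 1 M) above the complex of the two partners at ωB97M-V/def2-TZVP//B3LYP-D3(BJ)/def2-SVP in the gas phase. The blind forecast of 24.0 kcal/mol for the barrier in free energy (harmonic, 1 M) above the complex of the two partners at ωB97M-V/def2-TZVP//B3LYP-D3(BJ)/def2-SVP in the gas phase came out 1.2 kcal/mol too high, which counts as a hit.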